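`c1ccc([C+]([CH:8]=[CH2:9])[CH:6]=[CH2:3])cc1>>c1ccc(C2=[CH:6][CH2:3][CH2:9][CH+:8]2)cc1`

`c1cc([C+]([CH:8]=[CH2:9])[CH:6]=[CH2:3])co1>>c1cc(C2=[CH:6][CH2:3][CH2:9][CH+:8]2)co1`

One class holds both reactions shown: taken from left to right as drawn, either one is a 4 pi electrocyclic ring closure of a pentadienyl cation.

Both the phenyl member and the 3-furyl member are built on one five-carbon chain: C9, C8, a central carbon with no label, C6 and C3. On the left-hand side of each reaction stands an open-chain cation, with one double bond between C8 and C9 and another between C6 and C3, and with the positive charge drawn on the central carbon. On the right-hand side stands a cation with a five-membered ring made up of the central carbon, C6, C3, C9 and C8. The new bond is C9-C3, and it closes that ring. C9-C8 drops to a single bond, and so does C6-C3. The central carbon has a double bond to C6 on the right-hand side, and the positive charge is drawn on C8. One group is changed: the phenyl member carries a benzene ring, and the 3-furyl member carries a five-membered ring with one oxygen, attached through a ring carbon that is not bonded to the oxygen. On both sides that group sits on the central carbon, an atom whose bonds change, next to C6 and C8. C3 and C9 lie further off.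

The same structures, those optimised in the gas phase, are used in both media; lower means further towards the negative; at 1.0 kcal/mol or less apart, two reaction energies are too close to call; for both members the reaction energy is taken between the reactant and the product, each at its lowest located minimum, right-hand side less left-hand side; the level B3LYP-D3(BJ)/def2-SVP and electronic energy are common to the four reaction energies.

The phenyl member's reaction energy in the gas phase amounts to -9.5 kcal/mol, the 3-furyl member's to -7.4 kcal/mol: a difference of 2.1 kcal/mol, and the phenyl member lies lower.

For the reaction energy in a conductor-like polarizable continuum model of acetonitrile the calculation returns -15.8 kcal/mol for the phenyl member and -12.7 kcal/mol for the 3-furyl member; the phenyl member's reaction energy is the lower of the two, by 3.1 kcal/mol.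

On paper, the 3-furyl member's reaction forwards and the phenyl member's backwards add up to an exchange, whose energy is the 3-furyl member's reaction energy less the phenyl member's.

The phenyl member's reaction energy shifts by -6.3 kcal/mol between the gas phase and the conductor-like model of acetonitrile; the 3-furyl member's shifts by -5.3 kcal/mol; that takes the difference from +2.1 kcal/mol to +3.1 kcal/mol: a change of 1.0 kcal/mol.

Within the class (46 counted pairs from 33 reactions), a reaction energy shifts by 4.7 kcal/mol in the median, a difference by 2.0 kcal/mol (sizes only); eight in ten differences change by 3.7 kcal/mol at most; 44 pairs can be ranked in the gas phase, and in the conductor-like model of acetonitrile the ranking is unchanged in 42, reversed in none and lost, as too close, in 2; this pair was itself counted for the class.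

If a further pair from the class is to be judged, estimate the difference in the conductor-like model of acetonitrile by the one in the gas phase; eight times out of ten the two lie within 3.7 kcal/mol; the ranking is kept in 42 of 44 ranked pairs; one reaction energy alone shifts by 4.7 kcal/mol in the median, at least double the 2.0 kcal/mol of a difference; the counts compare one setting with the other and give no verdict on the continuum model.

In this pair the difference changes by 1.0 kcal/mol, within the rule's 3.7 kcal/mol; and the phenyl member keeps the lower reaction energy from the gas phase to the conductor-like model of acetonitrile.

How often such an estimate holds was counted on some computed cases of the class; for further cases it may hold less often.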